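`CC[C:2]1=[CH:1][CH:5]=[CH:6]C1.CCC[CH:3]=[O:8]`

The ring in which the bonds change holds six atoms: C2, C1, C5 and C6 of the five-membered carbon ring, with O8 and C3 of the aldehyde, in the reaction `CC[C:2]1=[CH:1][CH:5]=[CH:6]C1.CCC[CH:3]=[O:8]>>CCC[C@H:3]1[C@:2]2(CC)C[C@@H:6]([CH:5]=[CH:1]2)[O:8]1`. As drawn, from left to right, this step is a hetero-Diels-Alder reaction of a diene with a heterodienophile. C2 carries the ethyl group, C3 carries the propyl group, and a methylene carbon links C2 to C6 in the diene. Reading the two sides of the arrow, C2-C3 forms and C6-O8 forms. C2-C1 and C5-C6 each drop to a single bond, C1-C5 rises to a double bond, and C3-O8 drops to a single bond. The methylene carbon and the new C3-O8 unit then span C2 and C6 as two bridges of a bicyclic product. The transition state is endo, with propyl as the reference group.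

How high does this saddle point lie above the two starting molecules, and how does that figure change with the kind of energy and the level of theory? Where does the step end?

The setting, unless another is named: electronic energy, ωB97M-V/def2-TZVP//B3LYP-D3(BJ)/def2-SVP, the gas phase, with a barrier measured from the separated molecules. In this setting the calculation gives a barrier of 21.2 kcal/mol at ωB97M-V/def2-TZVP//B3LYP-D3(BJ)/def2-SVP in the gas phase, in electronic energy, above the separated molecules. Zero-point energy comes in next, with a barrier of 23.4 kcal/mol at ωB97M-V/def2-TZVP//B3LYP-D3(BJ)/def2-SVP in the gas phase, in electronic energy with zero-point energy, above the separated molecules. The enthalpy of activation is the enthalpy of the saddle point minus that of the separated molecules, with zero-point and thermal terms included. For this quantity the saddle point stands at a barrier of 22.5 kcal/mol at ωB97M-V/def2-TZVP//B3LYP-D3(BJ)/def2-SVP in the gas phase, in enthalpy, above the separated molecules. The step to free energy, with every mode harmonic, brings a barrier of 36.8 kcal/mol at ωB97M-V/def2-TZVP//B3LYP-D3(BJ)/def2-SVP in the gas phase, in free energy (harmonic, 1 atm), above the separated molecules. A change of standard state alone gives a barrier of 34.9 kcal/mol at ωB97M-V/def2-TZVP//B3LYP-D3(BJ)/def2-SVP in the gas phase, in free energy (harmonic, 1 M), above the separated molecules. Treating the low modes separately leads to a barrier of 37.3 kcal/mol at ωB97M-V/def2-TZVP//B3LYP-D3(BJ)/def2-SVP in the gas phase, in free energy (low modes after Grimme, 1 atm), above the separated molecules. The same treatment at the other standard state gives a barrier of 35.4 kcal/mol at ωB97M-V/def2-TZVP//B3LYP-D3(BJ)/def2-SVP in the gas phase, in free energy (low modes after Grimme, 1 M), above the separated molecules.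

What remains is the level of theory, with the geometries held fixed. Level after level on the same structures (the saddle point and the minima on both sides, from B3LYP-D3(BJ)/def2-SVP), the barrier in electronic energy above the separated molecules in the gas phase reads 18.3 kcal/mol at B3LYP-D3(BJ)/def2-SVP, 18.8 kcal/mol at M06-2X/6-31G(d), 20.7 kcal/mol at ωB97X-D/def2-SVP, 23.5 kcal/mol at ωB97X-D/def2-TZVP and 21.2 kcal/mol at ωB97M-V/def2-TZVP. Measured against the level of the geometry itself, from B3LYP-D3(BJ)/def2-SVP to M06-2X/6-31G(d)//B3LYP-D3(BJ)/def2-SVP the barrier, counted from the separated molecules, moves by 0.5 kcal/mol: the two values count as about the same; both barriers are in electronic energy in the gas phase. Against the same reference, from B3LYP-D3(BJ)/def2-SVP to ωB97X-D/def2-SVP//B3LYP-D3(BJ)/def2-SVP the barrier, counted from the separated molecules, rises by 2.4 kcal/mol; both barriers are in electronic energy in the gas phase. Likewise, from B3LYP-D3(BJ)/def2-SVP to ωB97X-D/def2-TZVP//B3LYP-D3(BJ)/def2-SVP the barrier, counted from the separated molecules, rises by 5.2 kcal/mol; both barriers are in electronic energy in the gas phase.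

The step ends with a -5.9 kcal/mol reaction energy at ωB97M-V/def2-TZVP//B3LYP-D3(BJ)/def2-SVP in the gas phase, in electronic energy, between the minima at the two ends of the path. The geometry's own level gives a -1.4 kcal/mol reaction energy at B3LYP-D3(BJ)/def2-SVP in the gas phase, in electronic energy, between the minima at the two ends of the path.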